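`C[CH:9]=[O:4].C[CH2:2][N:5](N)N`

In this step the new bonds N5-C9 and C2-O4 form, C2-N5 breaks, and C9-O4 drops to a single bond. The reaction as drawn is `C[CH:9]=[O:4].C[CH2:2][N:5](N)N>>C[C@H:9]([O:4][CH2:2]C)[N:5](N)N`. On the left stand two molecules. In `C[CH:9]=[O:4]` the carbonyl carbon C9 carries a methyl group and a hydrogen and is double-bonded to O4. In `C[CH2:2][N:5](N)N` the central nitrogen N5 carries two further nitrogen atoms and an ethyl group, attached through its methylene carbon C2. On the right stands a single molecule, `C[C@H:9]([O:4][CH2:2]C)[N:5](N)N`, in which C9 is a stereocentre bearing a methyl group, a hydrogen, O4 and N5. O4 links C9 to the ethyl group, and N5 keeps its two further nitrogen atoms. The ethyl group therefore passes from N5 to O4, and N5 ends up on C9. No atom carries a formal charge as drawn.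

The neighbours of each reacting atom can be read off directly. C2 exchanges a nitrogen neighbour for an oxygen neighbour. O4 has one carbon neighbour on the left and two on the right. N5 has one carbon neighbour on either side of the arrow, C2 on the left and C9 on the right. At the transition state the reacting atoms C9, O4, C2 and N5 form a ring of four atoms.

Three things are open. How high does the transition state lie above the two partners? Where on the path does it lie? And do the bonds change together or one after the other?

The account of the path rests on three bonds with a length to follow: N5-C9, C2-O4 and C2-N5. For the energies, barriers are counted from the complex of the two partners; unless something else is named they are given in electronic energy, in the gas phase, at B3LYP-D3(BJ)/def2-SVP. For the bonds, by bond order is meant the Wiberg bond order in the IAO basis, by charge the IAO charge. Toward the reactant end of the calculated path, at 1% of the stretch of the path in which the bonds change the electronic energy at B3LYP-D3(BJ)/def2-SVP in the gas phase is 8.3 kcal/mol above the complex of the two partners, with N5-C9 at 2.20 Å (bond order 0.18), C2-O4 at 2.98 Å (0.00), C2-N5 at 1.48 Å (0.97).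

The next place to look is C2, the atom that exchanges its nitrogen neighbour for O4, at the top of the climb. Where on the path does that top stand? The transition state lies at 75% of the stretch of the path in which the bonds change, and judged by how far the bond changes have come, the transition state is late. The climb comes out as a 65.8 kcal/mol barrier in electronic energy above the complex of the two partners at B3LYP-D3(BJ)/def2-SVP in the gas phase. Beside it stands a 68.2 kcal/mol barrier in electronic energy above the complex of the two partners at ωB97M-V/def2-TZVP//B3LYP-D3(BJ)/def2-SVP in the gas phase. In the ring of reacting atoms, at 75% of the stretch of the path in which the bonds change the electronic energy at B3LYP-D3(BJ)/def2-SVP in the gas phase is 65.8 kcal/mol above the complex of the two partners, with N5-C9 at 1.51 Å (bond order 0.86), C2-O4 at 2.16 Å (0.38), C2-N5 at 2.18 Å (0.39). At 75% of that stretch the path is not yet at its end: the energy there lies 67.0 kcal/mol above the minimum at the product end of the path. The step has a reaction energy in electronic energy between the minima at the two ends of the path at B3LYP-D3(BJ)/def2-SVP in the gas phase that comes to -1.2 kcal/mol.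

Do the bonds change together or one after the other? In the calculation, the path has a single stage. Along the path C2-O4 lags behind N5-C9, and along the path C2-N5 lags behind N5-C9.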